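The ring in which the bonds change at the saddle point of `C/[N:1]=[N+:2](/C)[O-:5].[CH2:8]=[CH2:9]>>C[N:1]1[N:2](C)[O:5][CH2:9][CH2:8]1` has five atoms, joined in the order N1, N2, O5, C9, C8. Three of them come from `C/[N:1]=[N+:2](/C)[O-:5]`: N1 carries a methyl group and a double bond to N2, and N2 carries the second methyl group, the formal positive charge and a single bond to O5, which holds the formal negative charge. The other two, C8 and C9, are the methylene ends of ethylene, `[CH2:8]=[CH2:9]`, joined by a double bond. C8 and C9 are alike as drawn, and the labels alone tell them apart. N1 and O5 stand at the two ends of the three-atom unit, and C8 and C9 are the two ends of the other partner, so each end of the one can take an end of the other. N1-C8 forms at one end and O5-C9 forms at the other. N1-N2 drops to a single bond, and C8-C9 drops to a single bond. The product `C[N:1]1[CH2:8][CH2:9][O:5][N:2]1C` is a saturated five-membered ring that carries formal charge on none of its atoms. In it N1 has three single bonds, to its methyl carbon, N2 and C8; N2 has three, to its methyl carbon, N1 and O5; and O5 has two, to N2 and C9. The height of the barrier for this step is the next question. Energies are electronic, at B3LYP-D3(BJ)/def2-SVP; the barrier is counted from the complex of the two partners; each number in a solvent rests on single points at the gas-phase geometries and is set against the gas phase; 0.5 kcal/mol or less counts as about the same. For this addition the calculation finds a barrier of 27.7 kcal/mol in the gas phase. Acetonitrile raises the barrier by 0.7 kcal/mol in the conductor-like model and lowers it by 0.1 kcal/mol in SMD: the second counts as about the same as in the gas phase. Toluene raises the barrier by 0.5 kcal/mol in the conductor-like model and lowers it by 0.2 kcal/mol in SMD: both count as about the same as in the gas phase. Acetonitrile and toluene leave the barrier about where the other does, 0.2 kcal/mol apart, both in the conductor-like model. The charges are IAO charges. The labelled atoms are the two nitrogens N1 and N2, the oxygen O5 and the two methylene carbons C8 and C9: at them N1-C8 and O5-C9 form, N1-N2 and C8-C9 drop to single bonds, and N2-O5 stands as a single bond on both sides as drawn. Signs aside, the labelled atoms bear 0.36 e less charge at the transition state than at the reactant end of the path. Of every 100 steps computed alike whose labelled atoms bear over 0.10 e less charge, signs aside, at the transition state, acetonitrile in the conductor-like model lowers the barrier in 31, leaves it about the same in 35 and raises it in 34: this step is one of the 34 with the higher barrier; in SMD acetonitrile leaves this step's barrier about the same.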